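In `CO/[CH:1]=[CH:2]/[CH:8]=[CH2:4]` a methoxy group sits on C1, the one end of a chain of four carbon atoms that runs C1, C2, C8, C4 and ends in the unsubstituted methylene carbon C4. In `CN1C(=O)[CH:6]=[CH:7]C1=O` the carbon atoms C6 and C7 share a double bond inside a ring of five atoms, and each of them stands next to a carbonyl group of the imide, whose nitrogen bears a methyl group. The product `CO[C@@H:1]1[CH:2]=[CH:8][CH2:4][C@H:6]2C(=O)N(C)C(=O)[C@@H:7]12` tells what must happen. C4-C6 forms and C1-C7 forms. C4-C8 drops to a single bond, C2-C1 drops to a single bond, C6-C7 drops to a single bond, and C8-C2 rises to a double bond. A new ring of six carbon atoms is thereby joined to the imide ring along its edge. At the saddle point the reacting atoms form a ring of six atoms, and its shape is exo. The saddle point and the minima on both sides were optimised at B3LYP-D3(BJ)/def2-SVP in the gas phase; every other level enters as a single point on those structures.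

How high is the barrier of this step, and by how much does the number differ when the level is exchanged? On the convention for the energies, barriers are counted from the separated molecules; unless something else is named they are given in electronic energy, in the gas phase, at B3LYP-D3(BJ)/def2-SVP. The same functional name with the other basis set comes next: going from B3LYP-D3(BJ)/def2-SVP to B3LYP-D3(BJ)/def2-TZVP//B3LYP-D3(BJ)/def2-SVP, in electronic energy in the gas phase, raises the barrier, counted from the separated molecules, by 4.4 kcal/mol. For the second functional name with the starting basis set, going from B3LYP-D3(BJ)/def2-SVP to PBE0-D3(BJ)/def2-SVP//B3LYP-D3(BJ)/def2-SVP, in electronic energy in the gas phase, lowers the barrier, counted from the separated molecules, by 1.6 kcal/mol. With the other basis set, going from B3LYP-D3(BJ)/def2-SVP to PBE0-D3(BJ)/def2-TZVP//B3LYP-D3(BJ)/def2-SVP, in electronic energy in the gas phase, raises the barrier, counted from the separated molecules, by 2.1 kcal/mol. Two levels remain. For the one, going from B3LYP-D3(BJ)/def2-SVP to M06-2X/def2-TZVP//B3LYP-D3(BJ)/def2-SVP, in electronic energy in the gas phase, raises the barrier, counted from the separated molecules, by 8.0 kcal/mol. For the other, going from B3LYP-D3(BJ)/def2-SVP to ωB97X-D/def2-TZVP//B3LYP-D3(BJ)/def2-SVP, in electronic energy in the gas phase, raises the barrier, counted from the separated molecules, by 8.8 kcal/mol.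

What, then, are the barriers themselves? The geometry's own level yields a 5.9 kcal/mol barrier in electronic energy above the separated molecules at B3LYP-D3(BJ)/def2-SVP in the gas phase. The single point that follows it in the order above comes out as a 10.3 kcal/mol barrier in electronic energy above the separated molecules at B3LYP-D3(BJ)/def2-TZVP//B3LYP-D3(BJ)/def2-SVP in the gas phase. Then stands a 4.3 kcal/mol barrier in electronic energy above the separated molecules at PBE0-D3(BJ)/def2-SVP//B3LYP-D3(BJ)/def2-SVP in the gas phase. Its partner is an 8.0 kcal/mol barrier in electronic energy above the separated molecules at PBE0-D3(BJ)/def2-TZVP//B3LYP-D3(BJ)/def2-SVP in the gas phase. The fifth entry is a 13.9 kcal/mol barrier in electronic energy above the separated molecules at M06-2X/def2-TZVP//B3LYP-D3(BJ)/def2-SVP in the gas phase. The series closes with a 14.7 kcal/mol barrier in electronic energy above the separated molecules at ωB97X-D/def2-TZVP//B3LYP-D3(BJ)/def2-SVP in the gas phase.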